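How high is the barrier to turning this molecule about its central bond? Begin with the drawing: `[cH:3]1[c:2](-[c:6]2[c:7](ccc[cH:10]2)[CH2:8]C)[c:9]([CH3:1])cc2c(nc(N)nc12)N`. Read it from the labels. C6 sits in a plain benzene ring, and C2 sits in the carbocyclic half of a fused quinazoline whose other ring holds two nitrogen atoms and two amino groups. The bond that moves is C6-C2, the single link between those ring systems, and start and end are drawn alike. The motion is a turn around the bond that joins two aromatic rings, through the flat form. Of the four atoms beside the axis, C9 bears a methyl group, C3 bears a hydrogen, C7 bears a methylene carbon and C10 bears a hydrogen. Both geometries and energies come from the neural network potential OrbMol v2. A forecast came first, made from the drawing and the motion alone.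

The forecaster began by reading the moving bond as the link between a benzene ring with an ethyl group beside the axis and a fused ring with a methyl group beside the axis, each ring keeping a hydrogen on its other ortho position. It took the passage through the flat form to keep the two alkyl groups on opposite edges, the kinder of the planar arrangements, yet one that still pressed the ethyl against H3 and the methyl against H10. It priced those two alkyl-against-hydrogen contacts separately and allowed each to be partly relieved by splaying of the ring bonds, bending out of plane and stretching of C6-C2. It treated the ethyl almost as a methyl, reasoning that its terminal methyl could turn out of the plane and add only a little. It granted a little relief from conjugation regained at planarity and judged that the electron-poor fused ring changed little. For the starting form it reasoned that substituents on both rings pushed the minimum toward perpendicular. It then held the twist somewhat short of that, crediting a residual conjugation and contact between each alkyl group and the face of the opposite ring.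

Now set that reasoning beside the calculation. The potential imitates ωB97M-V/def2-TZVPD. Take the geometry first. At the start the twist of one ring against the other is about 85°, at the transition state 1°, at the end about 75°. On the twist at the start the forecaster named 74°, which is about 11° too narrow. At the transition state C7 faces C3 and C10 faces C9. The torsion angle C7-C6-C2-C9 measures 179° at the saddle point. Now look at the two edges of the molecule as the rings pass. Where C7 passes C3, H8···H3 closes to 1.71 Å in the transition state. On the edge where C10 faces C9, the closest contact at the saddle point is H10···H1 at 1.89 Å. Two further readings complete the geometry. At the start C6-C2 is 1.49 Å, at the transition state 1.52 Å, at the end 1.49 Å. The angle C6-C2-C9 is 120° at the start, 125° in the transition structure and 120° at the end. That leaves your question. Barriers start from the starting form, as gas-phase electronic energy. Your answer is a climb of 20.2 kcal/mol to the saddle point. The path started from one starting conformer. The forecast of 15.0 kcal/mol for the barrier ended up 5.2 kcal/mol too low. End minus start is 0.3 kcal/mol, too little to call one the lower. Only this passage was computed, not the one that brings C7 past C9.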